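The question asks how high the barrier of the step `Cl/[CH:7]=[CH:2]/[CH:4]=[CH2:9].CC(C)C(=O)[CH:5]=[CH2:1]>>CC(C)C(=O)[C@H:5]1[CH2:9][CH:4]=[CH:2][C@H:7](Cl)[CH2:1]1` stands, and what that height becomes as the kind of energy and the level of theory are varied.

A chlorine sits on C7, at one end of the chain C7, C2, C4, C9, and C9 at the other end is a methylene end. A carbonyl group bearing an isopropyl group sits on C5, and C1 is a methylene end. C9-C5 forms and C7-C1 forms, closing a ring of six atoms. C4-C2 rises to a double bond, while C9-C4, C2-C7 and C5-C1 each drop to a single bond. The step drawn here, read from left to right, is a Diels-Alder reaction. The transition state treated here is exo, with the carbonyl group on C5 s-cis to the C5-C1 double bond, and its reacting atoms form a ring of six atoms.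

The forecaster reasoned that the carbonyl group on C5 should lower the barrier against an unsubstituted alkene. It judged that the chlorine on C7 should add a slight penalty. The forecaster reasoned that forming two new single bonds and a ring in place of two double bonds should release energy. It thought that lost conjugation at C5 and the chlorine should trim this release slightly.

Unless something else is named, barriers are counted from the separated molecules and given in electronic energy, in the gas phase, at ωB97M-V/def2-TZVP//B3LYP-D3(BJ)/def2-SVP. The calculation assigns this saddle point a barrier that comes to 16.2 kcal/mol in electronic energy above the separated molecules at ωB97M-V/def2-TZVP//B3LYP-D3(BJ)/def2-SVP in the gas phase. On the height of the barrier, the blind forecast of 21.0 kcal/mol for the barrier in electronic energy above the separated molecules at ωB97M-V/def2-TZVP//B3LYP-D3(BJ)/def2-SVP in the gas phase proved 4.8 kcal/mol too high.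

Now the kind of energy. A molecule keeps some vibration even in its lowest state, and the next term counts the energy of that vibration. With that term included, the saddle point stands at a barrier that comes to 18.2 kcal/mol in electronic energy with zero-point energy above the separated molecules at ωB97M-V/def2-TZVP//B3LYP-D3(BJ)/def2-SVP in the gas phase. The barrier, counted from the separated molecules, rises by 2.0 kcal/mol when electronic energy with zero-point energy takes the place of electronic energy at B3LYP-D3(BJ)/def2-SVP in the gas phase. Enthalpy comes next, with a barrier that comes to 17.3 kcal/mol in enthalpy above the separated molecules at ωB97M-V/def2-TZVP//B3LYP-D3(BJ)/def2-SVP in the gas phase. Free energy in the harmonic treatment brings a barrier that comes to 31.2 kcal/mol in free energy (harmonic, 1 atm) above the separated molecules at ωB97M-V/def2-TZVP//B3LYP-D3(BJ)/def2-SVP in the gas phase. The barrier, counted from the separated molecules, rises by 15.0 kcal/mol when free energy (harmonic, 1 atm) takes the place of electronic energy at B3LYP-D3(BJ)/def2-SVP in the gas phase. Treating the low modes after Grimme gives a barrier that comes to 32.1 kcal/mol in free energy (low modes after Grimme, 1 atm) above the separated molecules at ωB97M-V/def2-TZVP//B3LYP-D3(BJ)/def2-SVP in the gas phase. Changing the standard state in the harmonic treatment gives a barrier that comes to 29.3 kcal/mol in free energy (harmonic, 1 M) above the separated molecules at ωB97M-V/def2-TZVP//B3LYP-D3(BJ)/def2-SVP in the gas phase. Keeping that standard state and treating the low modes after Grimme gives a barrier that comes to 30.2 kcal/mol in free energy (low modes after Grimme, 1 M) above the separated molecules at ωB97M-V/def2-TZVP//B3LYP-D3(BJ)/def2-SVP in the gas phase.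

Next comes the level of theory, with the geometries left as they are. One set of structures, the saddle point and the minima on both sides as optimised at B3LYP-D3(BJ)/def2-SVP, gives a barrier in electronic energy above the separated molecules in the gas phase of 9.6 kcal/mol at B3LYP-D3(BJ)/def2-SVP, 7.9 kcal/mol at PBE0-D3(BJ)/def2-SVP, 10.5 kcal/mol at PBE0-D3(BJ)/def2-TZVP, 15.7 kcal/mol at ωB97X-D/6-311+G(d,p) and 16.2 kcal/mol at ωB97M-V/def2-TZVP. Taken one at a time, in electronic energy in the gas phase, the change from B3LYP-D3(BJ)/def2-SVP to PBE0-D3(BJ)/def2-SVP//B3LYP-D3(BJ)/def2-SVP lowers the barrier, counted from the separated molecules, by 1.7 kcal/mol. Next, in electronic energy in the gas phase, the change from B3LYP-D3(BJ)/def2-SVP to PBE0-D3(BJ)/def2-TZVP//B3LYP-D3(BJ)/def2-SVP moves the barrier, counted from the separated molecules, by 0.9 kcal/mol: the two values count as about the same. Finally, in electronic energy in the gas phase, the change from B3LYP-D3(BJ)/def2-SVP to ωB97X-D/6-311+G(d,p)//B3LYP-D3(BJ)/def2-SVP raises the barrier, counted from the separated molecules, by 6.1 kcal/mol.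

The step leads to a reaction energy of -44.6 kcal/mol in electronic energy between the minima at the two ends of the path at ωB97M-V/def2-TZVP//B3LYP-D3(BJ)/def2-SVP in the gas phase. The same path carries a reaction energy of -41.3 kcal/mol in electronic energy between the minima at the two ends of the path at B3LYP-D3(BJ)/def2-SVP in the gas phase. The calculation also holds a reaction energy of -48.9 kcal/mol in electronic energy between the separate, relaxed molecules of the two sides at ωB97M-V/def2-TZVP//B3LYP-D3(BJ)/def2-SVP in the gas phase. For the energy between the separate molecules, the blind forecast of -36.0 kcal/mol for the reaction energy in electronic energy between the separate, relaxed molecules of the two sides at ωB97M-V/def2-TZVP//B3LYP-D3(BJ)/def2-SVP in the gas phase proved 12.9 kcal/mol too high.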